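Where along its path does the saddle point of this ring closure lie, and where does that place the step among the other steps of its class?

At the reactant end of the path, before any bond has started to change, there is one molecule with an open azide chain, and the step, with its reacting atoms labelled, is drawn as `O=C(c1cn[c:3]([N:9]=[N+:7]=[N-:4])[n:6]c1)C(F)(F)F>>O=C(c1cn[c:3]2[n:9][n:7][n:4][n:6]2c1)C(F)(F)F`. As drawn, from left to right, this step is an azide-tetrazole ring closure.

The reactant is a pyrimidine with two substituents. Its azide group is a chain of three nitrogens, N9, N7 and N4, joined to the ring through N9 at C3. As drawn, N7 carries a formal positive charge and the terminal atom N4 a formal negative charge. C3 is the ring carbon between two ring nitrogens: N6 and one unlabelled nitrogen. The azide group therefore stands on a carbon with a ring nitrogen on each side. The drawn reactant offers the chain end either of these two nitrogens in the same position relative to both substituents, and the step as drawn uses N6.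

Going round the ring from C3 by way of N6, the next atom is a ring carbon with one hydrogen, then comes the ring carbon with the trifluoroacetyl group, then another ring carbon with one hydrogen, then the unlabelled nitrogen, which closes back onto C3. The trifluoroacetyl group thus sits on the ring carbon across from C3, and it is a carbonyl carbon joined to the ring on one side and to a trifluoromethyl group on the other. This group is the same in the reactant and the product.

The chain from N6 through C3, N9 and N7 reaches N4 in four bonds, so a bond between N4 and N6 closes a ring of five atoms. N6-N4 forms, and no bond breaks as drawn. C3-N9 and N7-N4 remain between the same atoms as links of the new ring. In the product, a five-membered tetrazole ring is fused to the six-membered ring, the two rings share C3 and N6, and N6 is bonded to three ring neighbours. The drawn product carries no formal charges.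

How far a bond has come means the share that it has made of its change in Wiberg bond order between the path's two ends; energies are electronic, at B3LYP-D3(BJ)/def2-SVP, in the gas phase, counted from the minimum at the reactant end of the path. 25.2 kcal/mol is the barrier, +8.4 kcal/mol the reaction energy. At the saddle point N6-N4 measures 1.93 Å (bond order 0.48). There the forming bond has come 40% of its way; in its class, 382 steps computed alike, the median is 36% and eight of ten lie between 23% and 39%: this step lies at the upper edge of that span, within a point of its end. Cut in two at their median reaction energy, +0.9 kcal/mol, these steps part so: the half with the lower reaction energies has its saddle points at a median of 25%, the other half at 38%: in this class the bonds have come less far at the saddle points of the steps with the lower reaction energies; this step is of the half with the higher reaction energies. Three classes, computed alike and ordered by their median reaction energies, each with that median and, behind it, the median of how far the bonds have come at its saddle points: 158 steps of the kind a 1,3-dipolar cycloaddition of an azimine to an alkyne: -51.5 kcal/mol, 30%; 43 steps of the kind a retro-Diels-Alder loss of an alkene from a bicyclooctadiene to an arene: -10.3 kcal/mol, 50%; this step's own class, 382 steps: +0.9 kcal/mol, 36%. Eight of ten or more of the steps of this step's class keep within 13 points of its median; allow for as much on a next step of the class; less far the lower that next step's reaction energy. At the more reliable ωB97M-V/def2-TZVP the median reaction energy for this step's class would be about -5 kcal/mol in place of +0.9 kcal/mol, so over half of the steps counted for it are downhill, not uphill.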